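`CC(=O)[C:6]#[N+:2][S-:8].c1csc([CH:9]=[O:1])c1`

An acetyl group sits on C6 of the nitrile sulfide `CC(=O)[C:6]#[N+:2][S-:8]`, the carbon end of the chain of C6, N2 and S8. A thiophene ring sits on C9 of the aldehyde `c1csc([CH:9]=[O:1])c1`, joined through the ring carbon next to the ring sulfur, and C9 also bears one hydrogen and a double bond to O1. The two molecules give `CC(=O)[C:6]1=[N:2][S:8][O:1][C@@H:9]1c1cccs1`. The step drawn here, read from left to right, is a 1,3-dipolar cycloaddition of a nitrile sulfide to a carbonyl group. This way round is one of two ways in which these two partners could add; calculation alone does not settle which way such partners take in an experiment. In the nitrile sulfide, C6 and N2 are joined by a triple bond, N2 carries a formal positive charge and S8 a formal negative charge. The product side has two new bonds: C6-C9 links the carbon bearing the acetyl group to the aldehyde carbon, and S8-O1 links the sulfur to the aldehyde oxygen. C9-O1 drops to a single bond, and C6-N2 is drawn as a double bond. The product is drawn with no formal charges. It contains a new five-membered ring of two carbons, one nitrogen, one sulfur and one oxygen. C9 is a stereocentre in the product, drawn as one configuration, and bears the hydrogen, the thiophene ring, O1 and C6. One set of geometries, optimised at B3LYP-D3(BJ)/def2-SVP, serves both levels; all energies are electronic energies in the gas phase; a reaction energy is the difference between the separate, relaxed molecules of the two sides. The reaction energy of this step is -6.7 kcal/mol at B3LYP/def2-SVP, -15.6 kcal/mol at B3LYP-D3(BJ)/def2-SVP, a shift of -8.9 kcal/mol. Among the 63 steps counted for this class, the shift has a median of -7.3 kcal/mol, eight of ten from -9.4 kcal/mol to -5.6 kcal/mol; this step, not one of those counted, lies inside that span. For a further step of this class, take 7.3 kcal/mol off its reaction energy at B3LYP/def2-SVP to estimate the one at B3LYP-D3(BJ)/def2-SVP; 2.1 kcal/mol is the margin, that span's farthest reach from its median; that margin is on the change of level alone. Applied to this step, the rule turns -6.7 kcal/mol into -14.0 kcal/mol (less 7.3 kcal/mol); the value computed at B3LYP-D3(BJ)/def2-SVP is -15.6 kcal/mol; the difference, 1.6 kcal/mol, is inside the margin. For steps much like this one the more reliable ωB97M-V/def2-TZVP puts the reaction energy about 12 kcal/mol lower than B3LYP-D3(BJ)/def2-SVP does, which would make it about -28 kcal/mol for this step.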